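What changes, bond by bond, in the step `C[C:3]1=[CH:5][CH2:10][CH2:4][CH:8]=[C:2]1F.N#C/[CH:7]=[CH:1]/C#N>>C[c:3]1[cH:5][cH:10][cH:4][cH:8][c:2]1F.N#C[CH2:7][CH2:1]C#N`, and how high is its barrier? Partner A is `C[C:3]1=[CH:5][CH2:10][CH2:4][CH:8]=[C:2]1F`, which bears C2, C3, C4, C5, C8, C10, H4 and H10, and partner B is `N#C/[CH:7]=[CH:1]/C#N`, which bears C1 and C7. The ring of partner A has six atoms and two double bonds. C3 carries the methyl group and C2 the fluorine, and these two carbons are neighbours in the ring. The double bonds are C3-C5 and C8-C2, and the two remaining ring carbons, C10 and C4, each hold a hydrogen that moves, H10 on C10 and H4 on C4. C10 lies next to C5 and C4 next to C8, so each moving hydrogen sits on a carbon beside a double bond. In partner B, C7 and C1 are joined by a double bond and each carries one cyano group.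

The step drawn here, read from left to right, is a transfer of two hydrogens from a dihydroarene to an alkene, drawn as one step.

H10-C10 and C4-H4 break, H10-C7 and H4-C1 form, and C7-C1 drops to a single bond. How many stages does the path have, how far has each bond come at the saddle point, and which partner gives electrons?

The saddle point carries a single imaginary frequency of 1271i cm-1, and the path has a single stage. The structure there shows lengths of 1.47 Å for H10-C7 and 1.50 Å for H4-C1 and 1.30 Å for H10-C10 and 1.28 Å for C4-H4 at the transition state. The breaking bonds start out with H10-C10 measuring 1.10 Å at the reactant end of the path and C4-H4 measuring 1.11 Å. The forming bonds end with H10-C7 measuring 1.10 Å at the product end of the path and H4-C1 measuring 1.10 Å.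

Charges are IAO charges and bond orders are Wiberg bond orders in the IAO basis, at B3LYP-D3(BJ)/def2-SVP. The bond order of H10-C7 at the transition state, 0.36, and that of H4-C1, 0.34, are about the same, and the bond order of H10-C10 at the transition state, 0.54, and that of C4-H4, 0.56, are about the same. Does either hydrogen run ahead of the other? H10-C7 and H4-C1 are about equally far along at the transition state, and at the transition state, H10-C10 and C4-H4 are about equally far along. Along the path H10-C7 and H4-C1 change together, and along the path H10-C10 and C4-H4 change together. Where does the transition state lie between the two ends? The four forming and breaking bonds have made 40% of their change in bond order on average at the transition state, and this is an early transition state.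

As for the electrons, partner A has given up 0.30 e of charge at the transition state, and partner B has taken up 0.30 e of charge at the transition state. Between the frontier orbitals, the gap from the HOMO of partner A to the LUMO of partner B at B3LYP-D3(BJ)/def2-SVP, 2.6 eV, is smaller than the gap from the HOMO of partner B to the LUMO of partner A at B3LYP-D3(BJ)/def2-SVP, 7.7 eV.

What does it cost to bend each partner into its shape at the saddle point? For the energies, unless something else is named, barriers are counted from the separated molecules and given in electronic energy, in the gas phase, at ωB97M-V/def2-TZVP//B3LYP-D3(BJ)/def2-SVP. The electronic distortion energy of partner A at B3LYP-D3(BJ)/def2-SVP in the gas phase, 32.8 kcal/mol, is larger than that of partner B, 12.4 kcal/mol. Against this cost stands an electronic interaction energy of -26.0 kcal/mol between the two distorted partners at the transition state at B3LYP-D3(BJ)/def2-SVP in the gas phase.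

How high is the barrier, and where does the step end? The calculation finds a barrier of 30.0 kcal/mol at ωB97M-V/def2-TZVP//B3LYP-D3(BJ)/def2-SVP in the gas phase, in electronic energy, above the separated molecules. The computed step closes with a -38.9 kcal/mol reaction energy at ωB97M-V/def2-TZVP//B3LYP-D3(BJ)/def2-SVP in the gas phase, in electronic energy, between the separate, relaxed molecules of the two sides.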